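`[CH2:4]=[O+:8][O-:5].C[OH:2]>>C[O:2][CH2:4][O:8][OH:5]`

`[CH2:4]=[O+:8][O-:5].[OH2:2]>>[CH2:4]([O:8][OH:5])[OH:2]`

One class holds both reactions shown: taken from left to right as drawn, either one is an addition of the O-H bond of a single water or alcohol molecule across a carbonyl oxide, computed in the gas phase.

What stays the same in both reactions is the carbonyl oxide on the left-hand side: C4 doubly bonded to O8, O8 singly bonded to O5, with a positive formal charge on O8 and a negative one on O5. Its partner there holds the O2-H2 bond: methanol in the methyl member, water in the hydrogen member. On the right-hand side of each reaction stands one molecule, in which C4 carries O2 and O8, and O5 carries the former H2. New on that side are C4-O2 and O5-H2; O2-H2 is gone, C4-O8 drops to a single bond, and no formal charge remains. The one group that is changed is the group on O2: methyl in the methyl member, hydrogen in the hydrogen member. It sits on O2, an atom whose bonds change, on both sides: with H2 as its neighbour on O2 on the left-hand side, and with C4 on the right-hand side.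

Lower means further towards the negative; at 1.0 kcal/mol or less apart, two reaction energies are too close to call; right-hand side less left-hand side, taken between the separate, relaxed molecules of the two sides: that is either member's reaction energy; at neither level is a structure relaxed again: reactants and products stand as optimised at B3LYP-D3(BJ)/def2-SVP; neither the kind of energy nor the medium changes: each number is an electronic reaction energy in the gas phase.

The reaction energies at B3LYP-D3(BJ)/def2-SVP are -55.4 kcal/mol (the methyl member) and -53.7 kcal/mol (the hydrogen member); the two differ by 1.7 kcal/mol, with the methyl member the lower.

At ωB97M-V/def2-TZVP the reaction energy of the methyl member is -56.0 kcal/mol and that of the hydrogen member -53.0 kcal/mol: the methyl member is lower in reaction energy by 3.0 kcal/mol.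

The difference, the hydrogen member's reaction energy less the methyl member's, is itself a reaction energy: that of a formal exchange, the hydrogen member's reaction run forwards and the methyl member's run backwards.

Putting ωB97M-V/def2-TZVP in place of B3LYP-D3(BJ)/def2-SVP shifts the methyl member's reaction energy by -0.6 kcal/mol and the hydrogen member's by +0.7 kcal/mol; the difference between the two changes by 1.3 kcal/mol, from +1.7 kcal/mol to +3.0 kcal/mol.

Within the class (156 counted pairs from 119 reactions), a reaction energy shifts by 1.4 kcal/mol in the median, a difference by 1.1 kcal/mol (sizes only); eight in ten differences change by 1.8 kcal/mol at most; for the 99 pairs that can be ranked at B3LYP-D3(BJ)/def2-SVP, the ranking at ωB97M-V/def2-TZVP is the same in 85, reversed in 1 and too close to call in 13; the pairs counted for the class include this pair.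

If a further pair from the class is to be judged, take the difference as it stands at B3LYP-D3(BJ)/def2-SVP and use that value at ωB97M-V/def2-TZVP: eight pairs out of ten stay within 1.8 kcal/mol; the ranking is kept in 85 of 99 ranked pairs; a difference changes by 1.1 kcal/mol in the median, a reaction energy on its own shifts by 1.4 kcal/mol: more, though not twice as much; agreement between the two settings is counted; the accuracy of either level is a separate matter.

The rule, applied to this pair, misses by 1.3 kcal/mol, within the 1.8 kcal/mol allowed; the ranking is the same both times: the methyl member lies lower at B3LYP-D3(BJ)/def2-SVP and at ωB97M-V/def2-TZVP.

How often such an estimate holds was counted on some computed cases of the class; for further cases it may hold less often.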